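`C[C:7](N)([CH:2]=[CH2:3])[NH2:9]`

Notes on one rearrangement, for later. Start with what is drawn. C7 carries a methyl group, two amino groups, one of them N9, and the alkene carbon C2; C3 is the methylene end of that alkene. The reaction as drawn: `C[C:7](N)([CH:2]=[CH2:3])[NH2:9]>>C[C:7]1(N)[CH2:3][CH:2]1[NH2:9]`. Reading the two sides against each other, C7-C3 forms, N9-C2 forms, C7-N9 breaks, and C2-C3 drops to a single bond. So N9 moves from C7 to C2, and the drawn product holds a three-membered ring of C7, C2 and C3, with the methyl group and the other amino group still on C7. At the transition state the reacting atoms form a ring of four atoms.

Now what one would expect from these structures alone. The forecaster reasoned that a nitrogen crossing to C2 during the loss of the pi bond and the build-up of a small ring would be intrinsically difficult, and it guessed the barrier from that. The forecaster argued that the second amino group on C7 would donate its lone pair as C7-N9 stretched. N9-C2 should then develop before C7 and C3 came close, with the nitrogen shift as the leading event. Ring closure should come only after that. The forecaster concluded that the path would run in two stages through one saddle. It expected a central transition state, with the exchange at N9 part way and the ring bond still open.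

Now the calculation. From here on, energies are given in electronic energy at B3LYP-D3(BJ)/def2-SVP in the gas phase, unless something else is named, and a barrier is counted from the minimum at the reactant end of the path. Also, by bond order is meant the Wiberg bond order in the IAO basis.

Watch C7-N9 and N9-C2 here: at 25% of the stretch of the path in which the bonds change the electronic energy at B3LYP-D3(BJ)/def2-SVP in the gas phase is 52.6 kcal/mol above the minimum at the reactant end of the path, with C7-C3 at 2.48 Å (bond order 0.01), N9-C2 at 2.10 Å (0.13), C7-N9 at 2.12 Å (0.58).

Where does the transition state lie? The transition state comes at 44% of the stretch of the path in which the bonds change. The blind forecast that the transition state would be central holds: judged by how far the bond changes have come at the transition state, 46% on average (under 40% early, over 60% late), the transition state is central; the per cent of the stretch says where it lies on the way, which is another measure.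

For the height of the saddle, the calculation reports a barrier of 75.4 kcal/mol in electronic energy above the minimum at the reactant end of the path at ωB97M-V/def2-TZVP//B3LYP-D3(BJ)/def2-SVP in the gas phase. The path itself has a barrier of 71.1 kcal/mol in electronic energy above the minimum at the reactant end of the path at B3LYP-D3(BJ)/def2-SVP in the gas phase. The blind forecast of 65.0 kcal/mol for the barrier in electronic energy above the minimum at the reactant end of the path at B3LYP-D3(BJ)/def2-SVP in the gas phase lies 6.1 kcal/mol under the calculated value.

Do the bonds change together or one after the other? Along the path C7-N9 changes before C7-C3. On the two forming bonds, the blind forecast that N9-C2 would change before C7-C3 along the path has the numbers leaning in its favour: they put N9-C2 ahead, though not by enough on every measure for a firm call. And the overall shape of the path: the forecast that the path would run in two stages does not hold: the path has a single stage.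

Now C7-C3 and N9-C2 once more: at 100% of the stretch of the path in which the bonds change the electronic energy at B3LYP-D3(BJ)/def2-SVP in the gas phase is 26.2 kcal/mol above the minimum at the reactant end of the path, with C7-C3 at 1.75 Å (bond order 0.82), N9-C2 at 1.43 Å (1.02), C7-N9 at 2.61 Å (0.05).

The point at 100% of that stretch is not the path's end: its energy stands 18.7 kcal/mol above the minimum at the product end of the path. The calculation gives a 7.5 kcal/mol reaction energy in electronic energy between the minima at the two ends of the path at B3LYP-D3(BJ)/def2-SVP in the gas phase.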